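`[CuH:3]<-1<-2(<-[CH:4]([C@@H]3N(c4ccc(cc4C(C3)=O)Br)C(OC)=O)=[CH2:1]1)<-[P](C)(C)CCC[P]2(C)C`

The organic partner is a vinyl group, C4-C1, held side-on by Cu3. C4 is bonded to a ring carbon that also bears the nitrogen of a ring fused to a benzene ring carrying bromine, and that nitrogen ring holds a ketone and, on its nitrogen, a methyl carbamate. The step reads `[CuH:3]<-1<-2(<-[CH:4]([C@@H]3N(c4ccc(cc4C(C3)=O)Br)C(OC)=O)=[CH2:1]1)<-[P](C)(C)CCC[P]2(C)C>>[Cu:3]<-1(<-[P](C)(C)CCC[P]1(C)C)[CH2:1][CH2:4][C@@H]1N(c2ccc(Br)cc2C(C1)=O)C(=O)OC`. What happens here is the shift of a hydride from copper to the inner carbon of a bound alkene. Arrows in the drawing mark ligand atoms that lend electrons to the metal, and neighbouring carbons with arrows are held side-on as one unit. The ligands of Cu3 at the start include bis(dimethylphosphino)propane. Besides this chelate, Cu3 holds H3 and the alkene. By the drawing, C4-H3 forms while Cu3-H3 and Cu3-C4 break. The source of the geometries and energies is a neural network potential, OrbMol v2; the potential was trained to reproduce ωB97M-V/def2-TZVPD, and geometries and energies carry a correction from a small network, which learned at that level from related steps but from none that leave copper on the end carbon. Which end of the alkene receives H3, and what settled that choice? The drawing fixed the direction of addition, the calculation did not choose it, and the direction that puts Cu3 on C4 is not part of this account. Was another site of the molecule put to the test? No other reactive group of the molecule was tested. Which spin state do the calculations take? The complex was computed as a singlet at all three points. What becomes of the bonds around H3 on the way up? Cu3-H3 is 1.59 Å in the starting form and 1.62 Å at the top of the barrier. At the top of the barrier C4-H3 stands at 1.64 Å. What of the metal and the alkene carbons? In the starting form Cu3-C4 is 2.15 Å, at the top of the barrier 2.11 Å. In the starting form C4-C1 is 1.36 Å, at the top of the barrier 1.42 Å. In the final form Cu3 is bonded to C1 and keeps both phosphorus atoms of its chelate, while C4 has become a methylene group carrying the former H3. Bond lengths at the end are not given, as too few were checked. What energies separate the three structures? Barriers count from the starting minimum, as gas-phase electronic energy. The path crosses a saddle point 9.2 kcal/mol above the start. The barrier comes from one initial conformer. The second minimum sits 16.1 kcal/mol below the first, which leaves a barrier that comes to 25.3 kcal/mol for the way back. Zero-point energy is not part of the electronic energies, and a hydrogen moves in this step.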